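Which groups sit on the reacting atoms of `FC(F)(F)[N:5]=[C:3]=[N:1]C(F)(F)F.[O:4]=[CH:2][OH:9]>>FC(F)(F)[NH:5]/[C:3](=[N:1]/C(F)(F)F)[O:4][CH:2]=[O:9]`? On the left, the carbodiimide has a trifluoromethyl group on each of N1 and N5, the two nitrogens double-bonded to C3. C3 carries no hydrogen and no group beyond those two nitrogens, and the molecule is symmetric as drawn. The second molecule is formic acid: C2 carries one hydrogen, the doubly bonded oxygen O4 and the hydroxyl oxygen O9, which holds H9.

As drawn, from left to right, this step is an addition of a carboxylic acid to a carbodiimide over a ring of six, giving the O-acylisourea.

Which bonds are new on the product side? C3-O4 forms, joining the central carbon of the carbodiimide to an oxygen of the acid. N5-H9 forms as well.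

Which bond is gone? O9-H9 breaks, and H9 passes from O9 to N5.

Which drawn bonds change between double and single? N5-C3 drops to a single bond. O4-C2 drops to a single bond, and C2-O9 rises to a double bond.

What stands on the right? It is one molecule. O4 links C3 to C2, and O9 is now the carbonyl oxygen on C2. N5 bears the former H9 and its trifluoromethyl group, and N1 is the one nitrogen double-bonded to C3, so the two nitrogens differ as drawn.

Electronic energies in the gas phase are used throughout; each reaction energy is taken between the separate, relaxed molecules of the two sides; the geometries come from B3LYP-D3(BJ)/def2-SVP and stay the same at both levels.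

From B3LYP/def2-SVP to B3LYP-D3(BJ)/def2-SVP this step's reaction energy goes from -17.4 kcal/mol to -22.0 kcal/mol: the reaction energy shifts by -4.6 kcal/mol.

In this class, with 71 steps counted, the same change of level shifts the reaction energy by -5.4 kcal/mol in the median, by -6.2 kcal/mol to -4.8 kcal/mol in eight of ten; this step, not one of those counted, lies over that span.

On a further step of the class, take 5.4 kcal/mol off the value at B3LYP/def2-SVP, and the result estimates that step's reaction energy at B3LYP-D3(BJ)/def2-SVP, with a margin of 0.8 kcal/mol (how far that span reaches from its median); what the margin covers is the shift's spread among the counted steps, not the error of either level.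

On this step: -17.4 kcal/mol less 5.4 kcal/mol gives -22.8 kcal/mol, against -22.0 kcal/mol at B3LYP-D3(BJ)/def2-SVP; the difference, 0.8 kcal/mol, is inside the margin; if the 5.4 kcal/mol is left out, the gap comes to 4.6 kcal/mol; a step beyond the span's end nearer the median can still lie inside the margin, which is the span's longer side.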